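What could the forecaster see? The drawn step, and nothing computed: `Clc1ccc([N:8]=[N+:3]=[N-:6])cc1.O=C(C(F)(F)F)[CH:7]=[CH2:4]>>O=C(C(F)(F)F)[C@H:7]1[N:6]=[N:3][N:8](c2ccc(Cl)cc2)[CH2:4]1`. It had the structures, the bonds that change, the level and the medium, and it had no energy, no length and no charge.

The step drawn here, read from left to right, is a 1,3-dipolar cycloaddition of an azide to an alkene. Partner A is `[N-:6]=[N+:3]=[N:8]c1ccc(Cl)cc1`, which bears N3, N6 and N8, and partner B is `[CH2:4]=[CH:7]C(=O)C(F)(F)F`, which bears C4 and C7.

What can be read off the drawing? N8 carries the chlorophenyl ring, N6 is the terminal nitrogen and N3 stands between them. C7 carries the trifluoromethyl ketone, and C4 is the methylene end of the double bond. Two bonds form, N8-C4 and N6-C7, and a five-membered ring closes. C4-C7 drops to a single bond, and N8-N3 drops to a single bond.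

What would someone holding only this drawing conclude? The forecaster reasoned that the trifluoromethyl ketone would deplete the double bond and lower its empty orbital. It reasoned that the azide would act mainly through its filled orbital, but it mistakenly put the largest lobe on N6; in an azide that lobe lies on the substituted nitrogen, here N8. The forecaster argued that this orbital should pair best with C4. From its mistake about that lobe, it concluded that the pairing drawn here would be the electronically less favoured one, and that this pairing would cost a raised barrier. The forecaster expected N8-C4 to be the shorter forming bond at the transition state, and it expected N6-C7 to be the longer. The forecaster assumed that distortion costs would be sizeable and the energy released moderate, and it concluded that the transition state should be central.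

Each of these claims needs a number of its own. Is there a real saddle point between the two sides? The optimised structure has a single imaginary frequency of 393i cm-1, and along the path the bonds change in one stage.

How far apart do the reacting atoms stand there? The calculation places N8-C4 at 2.00 Å at the transition state; the forecast of 2.05 Å for N8-C4 proved 0.05 Å too long, which counts as a hit. For the second new bond, the structure has N6-C7 at 2.27 Å; the forecast of 2.25 Å for N6-C7 proved 0.02 Å too short, which counts as a hit. For scale, the path ends with N8-C4 at 1.46 Å at the product end of the path and N6-C7 at 1.50 Å.

Lengths alone leave a question open: how much bonding do those distances carry? A measure has to be named before anything can be said about that, and the bond orders are of Wiberg's kind, in the IAO basis and the charges are IAO charges, at B3LYP-D3(BJ)/def2-SVP. Has charge moved on the two nitrogen ends? The path starts with N8 with a charge of -0.25 e at the reactant end of the path and reaches N8 with a charge of -0.14 e at the transition state. It likewise starts with N6 with a charge of -0.17 e at the reactant end of the path and reaches N6 with a charge of -0.12 e at the transition state.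

And the bonds themselves? The saddle point has N8-C4 with a bond order of 0.42 and N6-C7 with a bond order of 0.29. Alongside them stand N8-N3 with a bond order of 1.38, C4-C7 with a bond order of 1.45 and N6-N3 with a bond order of 2.15. What does the motion across the saddle involve? There, N8-C4 makes up 56% of the stretching of the two forming bonds in the imaginary mode, and N6-C7 makes up 44% of the stretching of the two forming bonds in the imaginary mode.

How far along the way does this structure stand? N8-C4 has covered 43% of the way to its product bond order at the transition state, and N6-C7 has covered 30% of the way to its product bond order. The two forming bonds have made 37% of their change in bond order on average. The blind forecast that the transition state would be central does not hold: this is an early transition state.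

That leaves the energy, and a convention has to come before any figure: here the level is ωB97M-V/def2-TZVP//B3LYP-D3(BJ)/def2-SVP in the gas phase, energies are told in electronic energy and a barrier is measured from the separated molecules, save where something else is named. What separates the two ends of the step? The calculation sets a reaction energy of -26.8 kcal/mol between the separate, relaxed molecules of the two sides, in electronic energy at ωB97M-V/def2-TZVP//B3LYP-D3(BJ)/def2-SVP in the gas phase.

What must each partner pay to take up its form at the saddle point? The electronic distortion energy of partner A at B3LYP-D3(BJ)/def2-SVP in the gas phase, 18.9 kcal/mol, is larger than that of partner B, 6.8 kcal/mol. And what comes back from the contact of the two? The 18.9 kcal/mol of electronic energy to distort partner A, the 6.8 kcal/mol of electronic energy to distort partner B and the electronic interaction energy of -17.1 kcal/mol between them add up to the barrier of 8.6 kcal/mol in electronic energy above the separated molecules at B3LYP-D3(BJ)/def2-SVP in the gas phase.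

Does a surrounding medium alter that figure? The barrier, counted from the separated molecules, moves by 0.1 kcal/mol on the way from the gas phase into a conductor-like polarizable continuum model of acetonitrile, at B3LYP-D3(BJ)/def2-SVP, in electronic energy: the two values count as about the same. With the other model, the barrier, counted from the separated molecules, falls by 1.4 kcal/mol on the way from the gas phase into the SMD (solvation model based on density) continuum model of acetonitrile, at B3LYP-D3(BJ)/def2-SVP, in electronic energy.

One question remains: how firmly does the height rest on the choice of method? Keeping the structures of the saddle point and of the minima on both sides as B3LYP-D3(BJ)/def2-SVP gave them, the barrier in electronic energy above the separated molecules in the gas phase is 8.6 kcal/mol at B3LYP-D3(BJ)/def2-SVP, 7.4 kcal/mol at B3LYP-D3(BJ)/6-31G(d), 16.4 kcal/mol at M06-2X/def2-TZVP, 11.1 kcal/mol at PBE0-D3(BJ)/def2-TZVP and 14.3 kcal/mol at ωB97M-V/def2-TZVP. The blind forecast of 18.5 kcal/mol for the barrier in electronic energy above the separated molecules at ωB97M-V/def2-TZVP//B3LYP-D3(BJ)/def2-SVP in the gas phase proved 4.2 kcal/mol too high.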